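In `C[n:1]1[n:4][n:5][c:9](-c2cccc(C#N)c2)[n:7]1` a methyl group sits on the ring nitrogen N1 and a phenyl ring sits on the ring carbon C9; that phenyl ring carries a cyano group at the meta position relative to its link to C9. The five-membered ring holds four nitrogens and one carbon, joined in the sequence N1, N4, N5, C9, N7, and N7 closes the ring back to N1. N1 has the ring neighbours N4 and N7, and C9 has the ring neighbours N5 and N7. N7 thus stands between the two substituted ring atoms, while N4 and N5 are an adjacent pair that carry no substituent. The reactant bears no formal charge as drawn. The reaction as drawn is `C[n:1]1[n:4][n:5][c:9](-c2cccc(C#N)c2)[n:7]1>>C[N-:1][N+:7]#[C:9]c1cccc(C#N)c1.[N:4]#[N:5]`. As drawn, from left to right, this step is a loss of dinitrogen from a 2,5-disubstituted tetrazole to a nitrile imine. Two ring bonds break in this step: N1-N4 and C9-N5. Each of them ties one end of the unsubstituted pair to the rest of the ring, so N4 and N5 depart as one fragment, `[N:4]#[N:5]`, in which N4-N5 is drawn as a triple bond. The other fragment, `C[N-:1][N+:7]#[C:9]c1cccc(C#N)c1`, is an open chain of the three remaining ring atoms N1, N7 and C9. In this chain C9-N7 is drawn as a triple bond, N7 bears a formal positive charge, and N1 bears a formal negative charge beside its methyl group. C9 keeps the phenyl ring, and the cyano group is drawn alike on both sides. Electronic energies in the gas phase, barriers from the minimum at the reactant end of the path; both levels on geometries from B3LYP-D3(BJ)/def2-SVP. The barrier of this step: 44.8 kcal/mol at B3LYP-D3(BJ)/def2-SVP; 41.2 kcal/mol at B3LYP-D3(BJ)/def2-TZVP; the move, -3.6 kcal/mol. Of its class 60 steps are computed alike: for them that move has a median of -3.4 kcal/mol, and eight of ten lie between -3.7 kcal/mol and -3.3 kcal/mol: this step lies inside that span. The barrier at B3LYP-D3(BJ)/def2-SVP with the class's median added came within 0.3 kcal/mol of the barrier at B3LYP-D3(BJ)/def2-TZVP in eight of ten or more of these steps: allow for as much on a next step of the class. This step's own sum, 41.4 kcal/mol, misses its barrier at B3LYP-D3(BJ)/def2-TZVP by 0.2 kcal/mol: within the allowance; taken as it is, the barrier at B3LYP-D3(BJ)/def2-SVP misses that at B3LYP-D3(BJ)/def2-TZVP by 3.6 kcal/mol; this step is one of the 60 steps counted.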